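On the left of `COC(=O)[C:4]1([C:8](=[O:9])[N-:3][N+:5](C)(C)C)CC1>>COC(=O)[C:4]1([N:3]=[C:8]=[O:9])CC1.C[N:5](C)C`, C4 is a carbon of a three-membered ring and carries a methyl ester group and the acyl carbon C8. The step drawn here, read from left to right, is a Curtius-type rearrangement of an N-acyl aminimide, the carbon group passing from the acyl carbon to nitrogen as the tertiary amine leaves. The reactant `COC(=O)[C:4]1([C:8](=[O:9])[N-:3][N+:5](C)(C)C)CC1` is a neutral molecule with two formal charges on adjacent atoms: N3, bonded to C8, is negative, and N5, bonded to N3, is positive and bears three methyl groups. C8 also holds the carbonyl oxygen O9. On the right stand two separate molecules. One, `COC(=O)[C:4]1([N:3]=[C:8]=[O:9])CC1`, is a methyl cyclopropanecarboxylate with an isocyanate group on C4, in which N3 is bonded to C4 and doubly bonded to C8, and C8 is doubly bonded to O9. The other, `C[N:5](C)C`, is trimethylamine, a neutral amine with N5 as its nitrogen. The new bond on the product side is C4-N3. C4-C8 breaks, and N3-N5 breaks. C8-N3 rises to a double bond. C8, bonded to three atoms in the reactant, has two neighbours in the isocyanate, N3 and O9. N5, bonded to four atoms in the reactant, has three neighbours in the amine, and the formal charges on N3 and N5 are gone on the product side. One set of geometries, optimised at B3LYP-D3(BJ)/def2-SVP, serves both levels; all energies are electronic energies in the gas phase; a reaction energy is the difference between the separate, relaxed molecules of the two sides. The reaction energy of this step is -16.3 kcal/mol at M06-2X/def2-TZVP, -15.1 kcal/mol at ωB97M-V/def2-TZVP; that is a shift of +1.2 kcal/mol. Within the class, over 33 counted steps, the median shift is +1.1 kcal/mol, with eight of ten between +0.7 kcal/mol and +1.3 kcal/mol; this step is among those counted and lies inside that span. On a further step of the class, the reaction energy at ωB97M-V/def2-TZVP is estimated as the one at M06-2X/def2-TZVP plus 1.1 kcal/mol, with a margin of 0.4 kcal/mol, that span's farthest reach from its median; the margin tells how well the one level can stand in for the other in this class, not how accurate either is. Worked on this step, -16.3 kcal/mol plus 1.1 kcal/mol makes -15.2 kcal/mol; the calculation at ωB97M-V/def2-TZVP has -15.1 kcal/mol; the difference, 0.1 kcal/mol, is inside the margin; taken over unchanged, the value at M06-2X/def2-TZVP would lie 1.2 kcal/mol from the one at ωB97M-V/def2-TZVP.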